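How does this ether rearrange, and how far does its barrier differ from one set of surroundings to another?

Start with the drawing: `CC(C)C[C:8]#[C:4][CH2:3][O:6][CH:1]=[CH2:2]>>CC(C)C[C:8]([CH2:2][CH:1]=[O:6])=[C:4]=[CH2:3]`. On the left, O6 is an ether oxygen with two different carbon partners. One is C1, which carries one hydrogen and a double bond to C2, a methylene end: together these two carbons are a vinyl group. The other partner is C3, a methylene carbon, and next to it sits C4, one carbon of a triple bond. C4 has no hydrogen. The other carbon of that triple bond, C8, bears the isobutyl group, which stays attached to C8 on both sides of the arrow.

Now walk along the connections from C2: C1, O6, C3, C4, C8. That is a line of six atoms with a double bond at one end, a triple bond at the other end, and the single bond O6-C3 in the middle.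

The right side shows what becomes of that line. C2 and C8, the two ends, are now bonded, and O6 has parted from C3. So C2-C8 forms and O6-C3 breaks. C1 and O6 now make an aldehyde group, and C2 is a methylene link between that group and C8. C8, C4 and C3 make an allene, with C3 as its methylene end. At the saddle point, the reacting atoms form a ring of six atoms.

Energies are electronic, at B3LYP-D3(BJ)/def2-SVP; the barrier is counted from the minimum at the reactant end of the path; each number in a solvent rests on single points at the gas-phase geometries and is set against the gas phase; 0.5 kcal/mol or less counts as about the same. The calculation gives this rearrangement a barrier of 27.6 kcal/mol in the gas phase. For acetonitrile, the conductor-like model raises the barrier by 0.1 kcal/mol; SMD raises it by 0.6 kcal/mol: the first counts as about the same as in the gas phase. For toluene, the conductor-like model raises the barrier by 0.1 kcal/mol; SMD raises it by 0.2 kcal/mol: both count as about the same as in the gas phase. Between the two solvents in the conductor-like model the barrier differs by 0.0 kcal/mol, which counts as about the same. The product as drawn, `[CH2:3]=[C:4]=[C:8]([CH2:2][CH:1]=[O:6])CC(C)C`, holds the six atoms in a new open chain, with O6 at one end and C3 at the other. Charges are IAO charges. The labelled atoms are C1 and C2 of the vinyl group, the oxygen O6, the methylene carbon C3 and the triple-bond carbons C4 and C8: at them C2-C8 forms, O6-C3 breaks, C1-O6 rises to a double bond, C3-C4 rises to a double bond, C2-C1 drops to a single bond and C4-C8 drops to a double bond. At the transition state the labelled atoms bear 0.17 e more charge, signs aside, than at the reactant end of the path. In every 100 steps computed alike whose labelled atoms bear over 0.10 e more charge, signs aside, at the transition state, acetonitrile in the conductor-like model lowers the barrier in 64, raises it in 16 and leaves it about the same in 20: this step belongs to the 20 with about the same barrier; in SMD acetonitrile raises this step's barrier.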